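`CCC[C@H:4]1[CH2:3][C@H:1]2[CH:11]=[CH:7][C@@H:6]1[CH:9]=[CH:10]2`

The propyl group sits on C4, and C4 is one of the two carbons of the saturated bridge in this ring system. Its partner in that bridge, C3, is a methylene that carries no substituent. C4 is bonded to the bridgehead C6, and C3 is bonded to the bridgehead C1. The two bridgeheads are also joined by two unsaturated bridges: C1 carries C11 and C10, while C6 carries C7 and C9. C11 and C7 share a double bond, and so do C10 and C9. The propyl chain is the only substituent on the ring system.

What has to happen can be read from the two sides of the arrow: `CCC[C@H:4]1[CH2:3][C@H:1]2[CH:11]=[CH:7][C@@H:6]1[CH:9]=[CH:10]2>>CCC[CH:4]=[CH2:3].[cH:1]1[cH:11][cH:7][cH:6][cH:9][cH:10]1`.

As drawn, from left to right, this step is a retro-Diels-Alder loss of an alkene from a bicyclooctadiene to an arene.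

C1-C3 and C6-C4 break, and C4-C3 rises to a double bond, so the saturated bridge leaves as the alkene with the propyl chain on C4. The carbons C1, C11, C7, C6, C9 and C10 remain as the ring on the right of the arrow.

How high should the climb be? Breaking two carbon-carbon single bonds at once would cost energy. The forecaster reasoned that new pi bonding would compensate continuously through a cyclic reorganization of the electrons, and it reasoned that the gain of the conjugated ring would lower the saddle as well.

Where should the saddle stand on the path? The forecaster reasoned that the strong pull toward the conjugated ring would keep the saddle from coming late. It expected a central transition state.

Which bond should move first? The forecaster argued that C6-C4 would be the weaker bond because it joined a bridgehead to the carbon with the propyl group. It reasoned that the alkyl group would stabilize incipient radical or cationic character at C4. C6-C4 should stretch first, and C1-C3 should lag.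

How many stages should there be? The forecaster concluded that both bonds would break through a single saddle. It expected one stage, with no intermediate between the reactant and the products.

Now the path itself, from the reactant end onward. The level is B3LYP-D3(BJ)/def2-SVP in the gas phase and the energies are given in electronic energy, unless something else is named; a barrier is counted from the minimum at the reactant end of the path. Bond orders are Wiberg bond orders in the IAO basis.

The two links of the saturated bridge are the bonds to watch, and the place to begin is close to the reactant end. At 5% of the stretch of the path in which the bonds change the electronic energy at B3LYP-D3(BJ)/def2-SVP in the gas phase is 8.7 kcal/mol above the minimum at the reactant end of the path, with C1-C3 at 1.69 Å (bond order 0.89), C6-C4 at 1.77 Å (0.85).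

Where does the top of the climb lie? The transition state lies at 44% of the stretch of the path in which the bonds change. The calculation finds a barrier in electronic energy above the minimum at the reactant end of the path at B3LYP-D3(BJ)/def2-SVP in the gas phase that comes to 28.2 kcal/mol. Beside it stands a barrier in electronic energy above the minimum at the reactant end of the path at ωB97M-V/def2-TZVP//B3LYP-D3(BJ)/def2-SVP in the gas phase that comes to 35.1 kcal/mol. The blind forecast of 32.0 kcal/mol for the barrier in electronic energy above the minimum at the reactant end of the path at B3LYP-D3(BJ)/def2-SVP in the gas phase came out 3.8 kcal/mol too high. As for the place of the saddle on the path, the blind forecast that the transition state would be central holds: judged by how far the bond changes have come, the transition state is central.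

Do the two bonds change together or one after the other? C6-C4 and C1-C3 are about equally far along at the transition state. C6-C4 is half changed at 43% of the stretch of the path in which the bonds change, and C1-C3 is half changed at 45% of that stretch. The blind forecast that C6-C4 would change before C1-C3 along the path stays open: the calculation does not settle it.

How many stages does the path pass through? The forecast that the path would run in one stage holds: the path runs in one stage.

Past the saddle the same two bonds are worth reading once more, at a point on the descent. At 77% of the stretch of the path in which the bonds change the electronic energy at B3LYP-D3(BJ)/def2-SVP in the gas phase is 17.0 kcal/mol above the minimum at the reactant end of the path, with C1-C3 at 2.39 Å (bond order 0.14), C6-C4 at 2.43 Å (0.13). At 77% of that stretch the path is not yet at its end: the energy there lies 26.3 kcal/mol above the minimum at the product end of the path. The calculation gives a reaction energy of -9.3 kcal/mol in electronic energy between the minima at the two ends of the path at B3LYP-D3(BJ)/def2-SVP in the gas phase.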